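How far apart do two calculations on one set of geometries put the barrier of this step, and what is to be allowed for on a next step of its class? The step is `C/[C:2]([C:8](O)=[O:1])=[C:4](/C)N>>C[C:2]1=[C:8](O)[O:1][C:4]1(C)N`: on C2 of the reactant sit a methyl group and the carboxylic acid carbon C8, and on C4 a methyl group and an amino group. The bonds that change in this step: a carbon-oxygen bond forms, a carbon-carbon single bond becomes a double bond, a carbon-carbon double bond becomes a single bond and a carbon-oxygen double bond becomes a single bond; the members of its class, steps that start from one molecule, drawn from a public data set and recomputed here, share this pattern. The class takes in which changing bonds share an atom and leaves out all else in a structure; in size the members go up to 9 non-hydrogen atoms. The reactant is an open-chain unsaturated carboxylic acid, and its two methyl groups stand trans across the double bond between C2 and C4. C8 bears a hydroxyl group and the carbonyl oxygen O1, and O1 is the atom that reaches C4. The new bond C4-O1 forms, C2-C4 drops to a single bond, C8-C2 rises to a double bond and C8-O1 drops to a single bond. At the saddle point C2, C8, O1 and C4 make up the ring of four reacting atoms. The product holds a new four-membered ring of these same atoms, with C4 now a saturated carbon bearing O1, the amino group and a methyl group, and C8 bearing the hydroxyl group and O1. Counted from the minimum at the reactant end of the path: electronic energies, gas phase, geometries from B3LYP-D3(BJ)/def2-SVP throughout. From B3LYP/def2-SVP to B3LYP-D3(BJ)/def2-SVP this step's barrier goes from 43.4 kcal/mol to 44.2 kcal/mol: by +0.8 kcal/mol. The 123 steps of its class computed alike show +0.3 kcal/mol in the median for that change, eight of ten between -0.2 kcal/mol and +0.7 kcal/mol: this step lies over the upper end of that span. In the median the class hardly moves, by +0.3 kcal/mol: what matters is the allowance; what carries over to a next step computed alike is the barrier at B3LYP/def2-SVP plus the class's median, with an allowance of 0.5 kcal/mol, as an estimate of the barrier at B3LYP-D3(BJ)/def2-SVP: in the class itself that held for eight of ten or more of the steps. This step's own barriers, 43.4 kcal/mol at B3LYP/def2-SVP and 44.2 kcal/mol at B3LYP-D3(BJ)/def2-SVP, differ by 0.8 kcal/mol; the class's median added gives a sum of 43.7 kcal/mol, 0.5 kcal/mol away: within the allowance; that allowance is the span's longer side from the median: a step can lie beyond the end nearer the median and within the allowance. This step belongs to the 123 steps counted.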